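What barrier and what reaction energy does the step `CS(=O)(=O)[C:3]([CH:5]=[CH2:8])=[CH2:6].C1CC([CH:4]=[O:1])C1>>CS(=O)(=O)[C:3]1=[CH:5][CH2:8][O:1][C@@H:4](C2CCC2)[CH2:6]1` have at each level of theory tried on it? Two bonds have to be made, C6-C4 and C8-O1, and nothing is lost from either molecule. C3-C5 rises to a double bond. C6-C3 drops to a single bond, C5-C8 drops to a single bond, and C4-O1 drops to a single bond. The methylsulfonyl group stands on C3 and the cyclobutyl group on C4. The new ring of the product, as drawn, has six members: C3, C5, C8, O1, C4 and C6. As drawn, from left to right, this step is a hetero-Diels-Alder reaction of a diene with a heterodienophile.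

The saddle point and the minima on both sides were optimised at B3LYP-D3(BJ)/def2-SVP, and every other level is a single point on those geometries. This saddle point is exo, and its reacting atoms form a ring of six atoms. How high does it stand at its own level, and what number does each single point give? The setting, unless another is named: electronic energy, B3LYP-D3(BJ)/def2-SVP, the gas phase, with a barrier measured from the separated molecules. The calculation gives a 19.6 kcal/mol barrier in electronic energy above the separated molecules at B3LYP-D3(BJ)/def2-SVP in the gas phase. Beside it stands a reaction energy that comes to -31.9 kcal/mol in electronic energy between the separate, relaxed molecules of the two sides at B3LYP-D3(BJ)/def2-SVP in the gas phase.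

The first single point keeps the functional of the geometry's level and swaps the basis set. It yields an 18.6 kcal/mol barrier in electronic energy above the separated molecules at B3LYP-D3(BJ)/6-31G(d)//B3LYP-D3(BJ)/def2-SVP in the gas phase. Going from B3LYP-D3(BJ)/def2-SVP to B3LYP-D3(BJ)/6-31G(d)//B3LYP-D3(BJ)/def2-SVP, in electronic energy in the gas phase, moves the barrier, counted from the separated molecules, by 1.0 kcal/mol: the two values count as about the same. The whole step then shows a reaction energy that comes to -31.4 kcal/mol in electronic energy between the separate, relaxed molecules of the two sides at B3LYP-D3(BJ)/6-31G(d)//B3LYP-D3(BJ)/def2-SVP in the gas phase.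

What does another functional give on that basis set? The answer is a 21.7 kcal/mol barrier in electronic energy above the separated molecules at M06-2X/6-31G(d)//B3LYP-D3(BJ)/def2-SVP in the gas phase. Going from B3LYP-D3(BJ)/def2-SVP to M06-2X/6-31G(d)//B3LYP-D3(BJ)/def2-SVP, in electronic energy in the gas phase, raises the barrier, counted from the separated molecules, by 2.1 kcal/mol. For the whole step, this single point has a reaction energy that comes to -37.8 kcal/mol in electronic energy between the separate, relaxed molecules of the two sides at M06-2X/6-31G(d)//B3LYP-D3(BJ)/def2-SVP in the gas phase.

The next level returns to the basis set of the geometry with a new functional. Here the saddle point comes out with a 23.3 kcal/mol barrier in electronic energy above the separated molecules at ωB97X-D/def2-SVP//B3LYP-D3(BJ)/def2-SVP in the gas phase. Going from B3LYP-D3(BJ)/def2-SVP to ωB97X-D/def2-SVP//B3LYP-D3(BJ)/def2-SVP, in electronic energy in the gas phase, raises the barrier, counted from the separated molecules, by 3.7 kcal/mol. Its figure for the whole step is a reaction energy that comes to -37.9 kcal/mol in electronic energy between the separate, relaxed molecules of the two sides at ωB97X-D/def2-SVP//B3LYP-D3(BJ)/def2-SVP in the gas phase.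

Two levels remain, and they share one basis set. The first of them has a 19.6 kcal/mol barrier in electronic energy above the separated molecules at PBE0-D3(BJ)/def2-TZVP//B3LYP-D3(BJ)/def2-SVP in the gas phase. Going from B3LYP-D3(BJ)/def2-SVP to PBE0-D3(BJ)/def2-TZVP//B3LYP-D3(BJ)/def2-SVP, in electronic energy in the gas phase, moves the barrier, counted from the separated molecules, by 0.0 kcal/mol: the two values count as about the same. With it goes a reaction energy that comes to -35.5 kcal/mol in electronic energy between the separate, relaxed molecules of the two sides at PBE0-D3(BJ)/def2-TZVP//B3LYP-D3(BJ)/def2-SVP in the gas phase.

The second of them closes the series with a 24.8 kcal/mol barrier in electronic energy above the separated molecules at ωB97M-V/def2-TZVP//B3LYP-D3(BJ)/def2-SVP in the gas phase. Going from B3LYP-D3(BJ)/def2-SVP to ωB97M-V/def2-TZVP//B3LYP-D3(BJ)/def2-SVP, in electronic energy in the gas phase, raises the barrier, counted from the separated molecules, by 5.2 kcal/mol. The whole step there has a reaction energy that comes to -32.5 kcal/mol in electronic energy between the separate, relaxed molecules of the two sides at ωB97M-V/def2-TZVP//B3LYP-D3(BJ)/def2-SVP in the gas phase.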